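What happens to the barrier of this step when the calculation changes, and what do I allow for on a next step of its kind?

Start with what the drawing shows at the reacting atoms: `C/[N:4]=[N+:3](\C)[N-:9]C.C[CH:1]=[CH2:6]>>C[N:4]1[N:3](C)[N:9](C)[C@@H:1](C)[CH2:6]1`. The step drawn here, read from left to right, is a 1,3-dipolar cycloaddition of an azimine to an alkene.

The azimine is a chain of three nitrogens, N4, N3 and N9, and each of them carries one methyl group. N4 is joined to N3 by a double bond and bears no formal charge. N3, the central atom, carries the positive charge, and N9, at the other end of the chain, carries the negative charge. The alkene is propene. Its double bond joins C1 and C6: C1 bears a methyl group and one hydrogen, and C6 is a methylene end with two hydrogens. The two ends of the azimine differ in bonding and charge as drawn, and the two ends of the alkene differ by one methyl group.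

Now the bonds. N4-C6 forms, linking the double-bonded end of the azimine to the methylene end of propene. N9-C1 forms, linking the negatively charged end of the azimine to the carbon that bears the methyl group. N4-N3 drops to a single bond, and C6-C1 drops to a single bond. N3-N9 is drawn single on both sides of the arrow. No bond breaks.

What is new in the product is a saturated ring of five atoms, three nitrogens and two carbons, closed by the two new bonds. The formal charges are gone, and C1, now bonded to N9, C6, its methyl group and a hydrogen, is a stereocentre, drawn as one configuration.

Both barriers are electronic energies in the gas phase, counted from the separated molecules, on geometries from B3LYP-D3(BJ)/def2-SVP. At B3LYP-D3(BJ)/def2-SVP this step's barrier is 15.9 kcal/mol, at ωB97M-V/def2-TZVP 20.6 kcal/mol: a move by +4.7 kcal/mol. That move has a median of +7.6 kcal/mol in its class (154 steps computed alike) and runs from +5.4 kcal/mol to +9.5 kcal/mol in eight of ten: this step lies under the lower end of that span. What to allow for on a next step of this class computed alike: 2.2 kcal/mol around the barrier at B3LYP-D3(BJ)/def2-SVP with the class's median added, as in eight of ten or more of these steps. On this step itself 15.9 kcal/mol with the median added gives 23.5 kcal/mol, 2.9 kcal/mol from the 20.6 kcal/mol at ωB97M-V/def2-TZVP: outside that allowance.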